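Question: which bonds change in the reaction `O=S(=O)(c1ccccc1)[CH:4]=[N+:5]=[N-:3].C[C:6]#[CH:7]>>C[C:6]1=[CH:7][N:3]=[N:5][C@@H:4]1S(=O)(=O)c1ccccc1`, and how high is the barrier of this step?

On the left, C4 carries one hydrogen and the phenylsulfonyl group, and a double bond joins it to N5. The sulfur atom stands directly on C4, carries two oxygens and bears the phenyl ring. N5 has the formal positive charge and N3, at the end of the chain, has the formal negative charge, so C4, N5 and N3 make up the diazo unit of `[N-]=[N+]=CS(=O)(=O)c1ccccc1`. The other reactant, `[CH:7]#[C:6]C`, is propyne: C6 carries the methyl group, C7 carries one hydrogen, and a triple bond joins C6 and C7.

The two ends of that triple bond differ, and the product shows which end meets which atom. C4 is joined to C6, the carbon with the methyl group, and N3 is joined to C7, the carbon with the hydrogen. So C4-C6 forms and N3-C7 forms: two new bonds, one between carbons and one between carbon and nitrogen. C4-N5 drops to a single bond, and C6-C7 drops to a double bond. N3-N5 is drawn as a double bond on both sides of the arrow.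

The product `C[C:6]1=[CH:7][N:3]=[N:5][C@@H:4]1S(=O)(=O)c1ccccc1` is a five-membered ring. Going around it, C4 is singly bonded to C6, C6 doubly to C7, C7 singly to N3, N3 doubly to N5, and N5 singly back to C4. The phenylsulfonyl group and the methyl group stand on neighbouring ring atoms, C4 and C6. C4 keeps its hydrogen, and its four neighbours are hydrogen, sulfur, N5 and C6. Every atom of the two reactants stands in the product, and the formal charges on N5 and N3 are gone. At the saddle point the reacting atoms form a ring of five atoms.

Energies are electronic, at B3LYP-D3(BJ)/def2-SVP; the barrier is counted from the complex of the two partners; each number in a solvent rests on single points at the gas-phase geometries and is set against the gas phase; 0.5 kcal/mol or less counts as about the same. For this saddle point the calculation gives a barrier of 18.9 kcal/mol in the gas phase. For acetonitrile, the conductor-like model raises the barrier by 1.7 kcal/mol; SMD raises it by 1.5 kcal/mol. For toluene, the conductor-like model raises the barrier by 0.9 kcal/mol; SMD raises it by 0.3 kcal/mol: the second counts as about the same as in the gas phase. Of the two solvents in the conductor-like model, acetonitrile gives the higher barrier, by 0.8 kcal/mol. Charges are IAO charges. The labelled atoms are C4, N5 and N3 of the diazo unit and C6 and C7 of the triple bond; at them C4-C6 and N3-C7 form, C4-N5 drops to a single bond and C6-C7 drops to a double bond. At the transition state the labelled atoms bear 0.24 e less charge, signs aside, than at the reactant end of the path. In every 100 steps computed alike whose labelled atoms bear over 0.10 e less charge, signs aside, at the transition state, acetonitrile in the conductor-like model lowers the barrier in 30, raises it in 35 and leaves it about the same in 35: this step belongs to the 35 with the higher barrier; in SMD acetonitrile raises this step's barrier.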